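Which bonds have to be made in `C/[N+:8]([CH2-:4])=[CH:7]/C#N.C[C:1]#[CH:5]>>C[N:8]1[CH2:4][CH:5]=[C:1](C)[C@@H:7]1C#N`? Two of them, C7-C1 and C4-C5, and none has to be broken outright. What are you looking at on the left? Two molecules. One has a reacting core of three atoms in a row, C4, N8 and C7, with a formal negative charge on C4 and a formal positive charge on N8. The other is propyne, with its triple bond between C1 and C5. And on the right? One molecule, a five-membered ring with one nitrogen in it.

As drawn, from left to right, this step is a 1,3-dipolar cycloaddition of an azomethine ylide to an alkyne.

Now take the step atom by atom, and start with the azomethine ylide. C4 is its methylene end: two hydrogens, the negative charge and a bond to N8. N8 carries the positive charge, a methyl group and a double bond to C7. What sits on C7? One hydrogen and a cyano group, so the cyano group stands directly on a reacting atom. Turn to the alkyne, and you see that its two ends differ as well: C1 bears a methyl group, and C5 bears one hydrogen.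

Which end goes where? C7 bonds to C1, the carbon with the methyl group, and C4 bonds to C5, the carbon with the hydrogen. Look at what each new bond joins. The new C7-C1 bond links two carbons that each carry a group, the cyano group on C7 and the methyl group on C1. The new C4-C5 bond links two carbons that carry hydrogens alone beyond their ring bonds.

Now walk round the product: N8, C4, C5, C1, C7 and back to N8. The methyl group stays on N8, and C4 is now a ring methylene. C1-C5 is a triple bond in propyne and a double bond in the product, and C7-N8 goes from a double bond to a single bond. C7 keeps its hydrogen and its cyano group, and it is drawn as a stereocentre. The formal charges of the left side are gone on the right.

Energies are electronic, at B3LYP-D3(BJ)/def2-SVP in the gas phase, counted from the complex of the two partners; how far a bond has come means the share made of its change in Wiberg bond order between the path's two ends.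

This step's barrier is 8.1 kcal/mol and its reaction energy -66.1 kcal/mol.

The saddle point in numbers: C7-C1 2.59 Å (bond order 0.19) and C4-C5 2.28 Å (bond order 0.29).

At the saddle point the two forming bonds have come 23% of their way on the mean; its class, 123 steps computed alike, has a median of 21%, with eight of ten from 15% to 23%: this step lies at the upper edge of that span, within a point of its end.

These steps split at their median reaction energy, -67.2 kcal/mol: the more downhill half has its saddle points at a median of 19%, the other half at 22%: in this class the bonds have come less far at the saddle points of the more downhill steps; this step is of the less downhill half.

Three classes computed alike, in the order of their median reaction energies, each with that median and with the median of how far the bonds have come at its saddle points: this step's own class, 123 steps: -67.2 kcal/mol, 21%; 2,117 steps of the kind a Claisen-type [3,3]-sigmatropic rearrangement of an allyl vinyl or allyl aryl ether, sulfide or amine: -16.3 kcal/mol, 44%; 210 steps of the kind an electrocyclic ring opening of a cyclobutene: -9.5 kcal/mol, 45%.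

In this step's class the bonds have come within 6 points of the class's median in eight of ten or more of the steps: so much to allow for on a next step of the class; less far the more downhill that next step is.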